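I take the drawing as it stands: `CC[CH:7]=[N+:3]=[N-:4].C[C:9]#[C:5]c1cccnc1>>CC[C@H:7]1[N:3]=[N:4][C:9](C)=[C:5]1c1cccnc1`. On the left I see two molecules. In the first, N3 sits between C7 and N4. C7 carries an ethyl group and one hydrogen, and it is double-bonded to N3. N3 has the plus charge, and N4, at the end of the chain, has the minus charge. In the second molecule C9 and C5 share a triple bond, and each of them carries one group. C9 carries a methyl group. C5 carries a pyridine ring, bonded through a ring carbon.

As drawn, from left to right, this step is a 1,3-dipolar cycloaddition of a diazo compound to an alkyne.

Now I read the right side. C7 is bonded to C5 there. N4 is bonded to C9 there. So the two ends of the chain each bond to one carbon of the triple bond. Two bonds form, C7-C5 and N4-C9, and a ring of five atoms closes: C7, N3, N4, C9, C5. C7-N3 drops to a single bond. C5-C9 drops to a double bond. The plus and minus charges are gone from the drawing. C7 now holds four different neighbours: hydrogen, the ethyl group, N3 and C5. The methyl group stays on C9, and the pyridine ring stays on C5. I commit to that reading and move on.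

I need my terms next. Unless the sentence names something else, read every energy as electronic energy at B3LYP-D3(BJ)/def2-SVP in the gas phase and every barrier as measured from the complex of the two partners. Here by bond order is meant the Wiberg bond order in the IAO basis, by charge the IAO charge.

I put my eye on C7 and C5, and on N4 and C9. The point at 24% of the stretch of the path in which the bonds change has an electronic energy at B3LYP-D3(BJ)/def2-SVP in the gas phase of 17.6 kcal/mol above the complex of the two partners, with 2.39 Å for C7-C5 (bond order 0.18), 2.37 Å for N4-C9 (0.18).

Where does the transition state lie? The transition state comes at 33% of the stretch of the path in which the bonds change.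

How high does it stand? The climb comes out as an 18.6 kcal/mol barrier above the complex of the two partners, in electronic energy at B3LYP-D3(BJ)/def2-SVP in the gas phase. Beside it stands a 20.2 kcal/mol barrier above the complex of the two partners, in electronic energy at ωB97M-V/def2-TZVP//B3LYP-D3(BJ)/def2-SVP in the gas phase.

How far have the two forming bonds come at that point? At the transition state the two forming bonds stand, on average, at 26% of their change in bond order; under 40% counts as early and over 60% as late, so it is early; the per cent of the stretch measures something else, the place on the way. The path runs in one stage.

I go back to C7-C5 and N4-C9. The point at 99% of the stretch of the path in which the bonds change has an electronic energy at B3LYP-D3(BJ)/def2-SVP in the gas phase of 34.5 kcal/mol below the complex of the two partners, with 1.56 Å for C7-C5 (bond order 0.96), 1.51 Å for N4-C9 (1.02).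

The point at 99% of that stretch is not the path's end: its energy stands 14.1 kcal/mol above the minimum at the product end of the path. For the whole step the calculation gives a reaction energy that comes to -48.6 kcal/mol between the minima at the two ends of the path, in electronic energy at B3LYP-D3(BJ)/def2-SVP in the gas phase.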